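Student: Which bonds change when this six-membered ring gives up sulfur dioxide, and how far apart do two kinds of calculation put its barrier?

Tutor: Let us begin with the groups drawn at the reacting atoms in `CO[C:7]1=[CH:2][CH2:3][O:8][S@@:9](=O)[CH2:4]1>>CO[C:7]([CH:2]=[CH2:3])=[CH2:4].O=[S:9]=[O:8]`. The step drawn here, read from left to right, is a retro-hetero-Diels-Alder loss of sulfur dioxide from a sultine to a diene.

Take the reactant `CO[C:7]1=[CH:2][CH2:3][O:8][S@@:9](=O)[CH2:4]1` atom by atom. Its six-membered ring holds four carbons, one oxygen and one sulfur. A methoxy group sits on C7, which shares the ring's carbon-carbon double bond with C2, and C2 carries one hydrogen. C3 is a methylene group between C2 and the ring oxygen O8. O8 is bonded to S9, a stereocentre as drawn, which also carries a doubly bonded oxygen outside the ring. C4 is a second methylene group, and it joins S9 to C7, closing the ring. The methoxy-bearing carbon C7 therefore stands next to C4 on one side and C2 on the other.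

Now read across the arrow. Two ring bonds break: C4-S9 is lost, and C3-O8 is lost. C4-C7 rises to a double bond, and C4 becomes a methylene end of the diene `[CH2:3]=[CH:2][C:7](=[CH2:4])OC`. C2-C3 rises to a double bond, and C3 becomes the other methylene end. C7-C2 drops to a single bond, now linking the two new double bonds, and C7 keeps its methoxy group. O8-S9 rises to a double bond, and S9 bears both oxygens in `O=S=O`, where it is no longer a stereocentre.

Gas phase, electronic energies, barriers from the reactant at its lowest located minimum; the geometries come from B3LYP-D3(BJ)/def2-SVP. This step's numbers are for its exo transition state, which lies above the endo one. This step's barrier reads 19.8 kcal/mol at B3LYP-D3(BJ)/def2-SVP and 24.1 kcal/mol at ωB97M-V/def2-TZVP, a move by +4.3 kcal/mol. Eight of ten of the 78 steps of its class computed alike show a move between +3.5 kcal/mol and +8.1 kcal/mol, with a median of +5.6 kcal/mol: this step lies inside that span. For a next step of this class computed alike: add the class's median to the barrier at B3LYP-D3(BJ)/def2-SVP and allow for 2.5 kcal/mol: so near the sum came to the barrier at ωB97M-V/def2-TZVP in eight of ten or more of these steps. For this step too the sum came within the allowance: 25.4 kcal/mol, 1.3 kcal/mol from its barrier at ωB97M-V/def2-TZVP.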